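The groups on the reacting atoms can be read straight off the drawing: `FC(F)[C:5]#[N+:8][S-:2].CC[C:6](C1CC1)=[O:4]>>CC[C@:6]1(C2CC2)[S:2][N:8]=[C:5](C(F)F)[O:4]1`. The step drawn here, read from left to right, is a 1,3-dipolar cycloaddition of a nitrile sulfide to a carbonyl group. On the left stands the nitrile sulfide `FC(F)[C:5]#[N+:8][S-:2]`. A difluoromethyl group sits on its carbon C5, and C5 is triple-bonded to N8, which carries a formal positive charge. N8 is joined to the terminal sulfur S2, which carries a formal negative charge. The second molecule is the ketone `CC[C:6](=[O:4])C1CC1`. Its carbonyl carbon C6 bears an ethyl group and a cyclopropyl group, and its oxygen O4 is double-bonded to C6. Two bonds form: C5-O4 joins the nitrile carbon to the carbonyl oxygen, and S2-C6 joins the sulfur to the carbonyl carbon. C5-N8 drops to a double bond, and O4-C6 drops to a single bond. The product `CC[C@@:6]1(C2CC2)[O:4][C:5](C(F)F)=[N:8][S:2]1` is a neutral five-membered ring of C6, S2, N8, C5 and O4. In it C6 holds four different groups, namely oxygen, sulfur, ethyl and cyclopropyl, and the drawing gives one configuration there. The zero of every barrier is the separated molecules; the barriers told here are electronic energies, all at B3LYP-D3(BJ)/def2-SVP; the structures are the gas-phase ones throughout, and a solvent model is laid on them in single-point calculations. In the gas phase this step's barrier is 3.3 kcal/mol; in a conductor-like polarizable continuum model of toluene it is 5.3 kcal/mol: the change of medium shifts the barrier by +2.0 kcal/mol. Taking the 52 counted steps of the class together, the shifts centre on a median of +1.9 kcal/mol, with eight of ten inside +1.2 kcal/mol to +2.7 kcal/mol; this step, itself counted, lies within that span. Turning to a further step of this class, add 1.9 kcal/mol to its barrier in the gas phase to estimate the one in the conductor-like model of toluene; the margin that goes with the estimate is 0.8 kcal/mol, the farthest that the span runs from its median; the margin takes up the spread of the shift: how near a continuum model comes to a real solvent is another matter. This step's barrier by the rule is 3.3 kcal/mol plus 1.9 kcal/mol, which is 5.2 kcal/mol, beside 5.3 kcal/mol computed in the conductor-like model of toluene; the gap, 0.1 kcal/mol, lies inside the margin; had nothing been added, 2.0 kcal/mol would lie between the two.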